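Start with the groups at the reacting atoms, which you can read straight off the drawing: `C=C[N:9]=[N+:6]=[N-:1].c1coc(C[C:8]#[CH:3])n1>>C=C[n:9]1[n:6][n:1][c:8](Cc2ncco2)[cH:3]1`. As drawn, from left to right, this step is a 1,3-dipolar cycloaddition of an azide to an alkyne.

What stands on the left? Two molecules. One is a vinyl azide, a chain of three nitrogens, N9, N6 and N1, drawn with a plus charge on N6 and a minus charge on N1. N9 is the end of the chain that carries the vinyl group, and N1 is the bare end. The other is a terminal alkyne, with its triple bond between C3 and C8. C3 carries one hydrogen. C8 carries a methylene group, and that methylene links it to an oxazole ring, at the ring carbon between oxygen and nitrogen.

And on the right? One molecule, a triazole, whose five-membered ring is made of N9, N6, N1, C8 and C3. Which bonds are new? Two: N9-C3 forms and N1-C8 forms. Which are gone? You will find no pair of atoms that is bonded on the left and parted on the right. What disappears from the drawing is the triple bond between C3 and C8, along with the formal charges of the azide. The new bond N9-C3 puts the vinyl group and the hydrogen on neighbouring ring atoms.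

A reaction energy here is the product side's energy less the reactant side's, taken between the separate, relaxed molecules of the two sides; the geometries, the harmonic frequencies and the energies all come from one level, B3LYP-D3(BJ)/def2-SVP in the gas phase; the class is one in which two molecules become one. This step has an electronic reaction energy of -75.6 kcal/mol; with zero-point energy it stands at -70.9 kcal/mol: a correction of +4.7 kcal/mol. Every vibration keeps some energy even at absolute zero, its zero-point energy; where two molecules join, part of their translation and rotation turns into new vibrations, which add to the product side's zero-point energy. Leaving the class aside and counting all 22,029 computed steps in which two molecules become one, none larger than 28 non-hydrogen atoms, the median correction is +4.5 kcal/mol, four in five from +3.4 kcal/mol to +5.6 kcal/mol; a step of an unknown class can go by this: add 4.5 kcal/mol to its electronic reaction energy, give or take 1.1 kcal/mol. That count is mostly of cycloadditions, though, and a whole class of any kind can lie outside its margin. In this one class 427 steps are counted: median correction +4.9 kcal/mol, four fifths of them between +4.3 kcal/mol and +5.3 kcal/mol; this step lies inside that range. To estimate the reaction energy with zero-point energy of a further step of this class, add 4.9 kcal/mol to its electronic reaction energy and allow 0.6 kcal/mol (how far that range reaches from its median); neither margin says how accurate a reaction energy is at this level: each measures the spread of the correction. This step by the coarser rule: -71.1 kcal/mol, against -70.9 kcal/mol from the calculation, a gap of 0.2 kcal/mol, inside that rule's margin of 1.1 kcal/mol. The class's rule on this step: -75.6 kcal/mol plus 4.9 kcal/mol gives -70.7 kcal/mol, 0.2 kcal/mol from the computed -70.9 kcal/mol, inside the class's margin of 0.6 kcal/mol; the two estimates are equally close.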